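`O=C(C(F)(F)F)[C:9]1=[CH:1][CH2:5][C:8](=[O:4])[CH2:3]1`

The bonds to account for are C5-C8 and C3-C8, which break, and C5-C1, C9-C3, C8-O4 and C1-C9, which change order, in this reaction: `O=C(C(F)(F)F)[C:9]1=[CH:1][CH2:5][C:8](=[O:4])[CH2:3]1>>[O+:4]#[C-:8].O=C(C(F)(F)F)[C:9]([CH:1]=[CH2:5])=[CH2:3]`.

As drawn, from left to right, this step is a cheletropic loss of carbon monoxide from a cyclic ketone to a diene.

What is the reactant? The ketone `[O:4]=[C:8]1[CH2:5][CH:1]=[C:9](C(=O)C(F)(F)F)[CH2:3]1` is a five-membered carbon ring, running C9, C1, C5, C8, C3 and back to C9. A double bond joins C9 and C1, and the carbonyl sits at C8, with O4 as its oxygen.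

What sits at the reacting atoms? C9 bears, outside the ring, a trifluoroacetyl group: a second carbonyl carbon joined to a trifluoromethyl group. That group is drawn the same on both sides of the arrow. C1 carries one hydrogen, C5 and C3 carry two each, and C8 carries none. The two neighbours of C8 in the ring are the methylene carbons C5 and C3.

What becomes of C8 and O4? C5-C8 and C3-C8 break in the same step, and C8 departs with O4. C8-O4 rises to a triple bond in carbon monoxide, `[C-:8]#[O+:4]`, drawn with a formal positive charge on O4 and a formal negative charge on C8.

What becomes of the other four ring carbons? They remain as the open chain of the diene `[CH2:5]=[CH:1][C:9](=[CH2:3])C(=O)C(F)(F)F`. C5-C1 rises to a double bond, C9-C3 rises to a double bond, and C1-C9 drops to a single bond. C5 and C3 are now methylene ends. No two atoms that were unbonded in the reactant become bonded.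

The geometries come from B3LYP-D3(BJ)/def2-SVP; the barriers, electronic energies in the gas phase, count from the reactant at its lowest located minimum. Between B3LYP-D3(BJ)/def2-SVP and B3LYP-D3(BJ)/def2-TZVP this step's barrier moves by -3.3 kcal/mol: from 51.6 kcal/mol to 48.3 kcal/mol. In its class, 378 steps computed alike, the same change comes to -3.5 kcal/mol in the median and to between -4.0 kcal/mol and -2.7 kcal/mol in eight of ten: this step lies inside that span. Add the class's median to a barrier at B3LYP-D3(BJ)/def2-SVP: in eight of ten or more of these steps the sum lay within 0.8 kcal/mol of the barrier at B3LYP-D3(BJ)/def2-TZVP; on a next step of the class allow for as much. This step's own sum, 48.1 kcal/mol, misses its barrier at B3LYP-D3(BJ)/def2-TZVP by 0.2 kcal/mol: within the allowance.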